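The forecaster could see the structures of this step, the bonds that change in it, the level and the medium; it could see no number of the calculation, neither an energy nor a length. The step as drawn is `CCCc1ccccc1-[c:2]1[n:4][n:6][n:5](C)[n:1]1>>CCCc1ccccc1[C:2]#[N+:1][N-:5]C.[N:4]#[N:6]`.

As drawn, from left to right, this step is a loss of dinitrogen from a 2,5-disubstituted tetrazole to a nitrile imine.

What do the structures themselves show? The reactant has a five-membered ring of one carbon and four nitrogens. Its carbon, C2, carries a benzene ring with a propyl chain at the ortho position, and N5 carries a methyl group. C2-N4 and N5-N6 break. N4 and N6 leave as dinitrogen, and C2, N1 and N5 stay on as the chain of the nitrile imine.

How high should the barrier be? The forecaster reasoned that this was a unimolecular fragmentation with nothing added. The forecaster reasoned that the barrier would be set by the cost of breaking up the ring and building the nitrile imine, and that dinitrogen would repay only part of that cost. The forecaster judged that neither substituent would change the nature of the step. The forecaster also expected entropy to help the free energy barrier somewhat.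

What should the transition state look like? The forecaster expected both breaking bonds to be stretched and still unsevered. The forecaster expected C2-N4 to be the more advanced of the two because the carbon end would already be reorganizing toward the triple bond of the nitrile imine. It expected N5-N6 to be the one lagging. The forecaster judged that the breaking bonds would stand midway between their ring values and full separation and that the transition state would be central.

Where does the path cross its top? The calculation locates a saddle point with a single imaginary frequency of 411i cm-1. Along the path the bonds change in one stage.

What does the motion over that saddle point stretch? Of the stretching of the two breaking bonds in the imaginary mode, C2-N4 makes up 77%.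

How long are the breaking bonds there? The ring begins with a C2-N4 distance of 1.37 Å at the reactant end of the path. The optimised structure has a C2-N4 distance of 1.83 Å at the transition state. The forecast of 2.05 Å for C2-N4 came out 0.22 Å too long.

The other breaking bond has an N5-N6 distance of 1.33 Å at the reactant end of the path and an N5-N6 distance of 2.12 Å at the transition state. The forecast of 1.85 Å for N5-N6 came out 0.27 Å too short.

How far along are the bonds when the top is reached? Charges are IAO charges and bond orders are Wiberg bond orders in the IAO basis, at B3LYP-D3(BJ)/def2-SVP. The bond order of C2-N4 at the transition state, 0.51, is larger than that of N5-N6, 0.35. Among the bonds that stay, the optimised structure shows C2-N1 with a bond order of 1.85 at the transition state and N6-N4 with a bond order of 2.50. C2-N4 has made 62% of its change in bond order, and N5-N6 has made 73% of its change in bond order. The blind forecast that C2-N4 would be the more advanced of the two does not hold: N5-N6 is further along. On average the two breaking bonds stand at 68% of their change in bond order. The pair of breaking bonds has a synchronicity of 0.92 at the transition state. The blind forecast that the transition state would be central does not hold: the transition state is late.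

Which atoms change their charge on the way up? N5 carries 0.15 e on N5 at the reactant end of the path and then -0.17 e on N5 at the transition state. On N4 the calculation has -0.22 e on N4 at the reactant end of the path and then -0.07 e on N4 at the transition state.

How high is the climb? The level is ωB97M-V/def2-TZVP//B3LYP-D3(BJ)/def2-SVP in the gas phase and the energies are given in free energy (harmonic, 1 atm), unless something else is named; a barrier is counted from the reactant at its lowest located minimum. Between the two ends of the step stands a reaction energy of 8.9 kcal/mol in free energy (harmonic, 1 atm) between the separate, relaxed molecules of the two sides at ωB97M-V/def2-TZVP//B3LYP-D3(BJ)/def2-SVP in the gas phase. The level of the geometries gives a barrier of 37.5 kcal/mol in free energy (harmonic, 1 atm) above the reactant at its lowest located minimum at B3LYP-D3(BJ)/def2-SVP in the gas phase. Another functional on the same geometries yields a barrier of 43.3 kcal/mol in free energy (harmonic, 1 atm) above the reactant at its lowest located minimum at M06-2X/6-311+G(d,p)//B3LYP-D3(BJ)/def2-SVP in the gas phase. For the step itself, the calculation settles on a barrier of 44.7 kcal/mol in free energy (harmonic, 1 atm) above the reactant at its lowest located minimum at ωB97M-V/def2-TZVP//B3LYP-D3(BJ)/def2-SVP in the gas phase. The blind forecast of 40.0 kcal/mol for the barrier in free energy (harmonic, 1 atm) above the reactant at its lowest located minimum at ωB97M-V/def2-TZVP//B3LYP-D3(BJ)/def2-SVP in the gas phase came out 4.7 kcal/mol too low.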